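What has to be known about this step, drawn as `[c:6]12[cH:2][c:7](O)c(OC)cc2c(c(-c2c(cc(OC)cc2)O)co1)=O.[CH3:1]>>C1(OC)=Cc2c(=O)c(-c3c(cc(cc3)OC)O)co[c:6]2[C@H:2]([CH3:1])[C:7]1O`? On seeing these structures the forecaster thought that a small radical of nearly neutral polarity would need little help to add to the ring. How easy should the addition be at C2? The forecaster pictured C2 as a very electron-rich site between two oxygen-bearing carbons. It reasoned that the hydroxy lone pair at C7 and conjugation with the carbonyl-containing ring would stabilise the developing radical. The forecaster concluded that the electronic barrier should sit below that of a plain benzene ring. What does bringing two molecules together cost? The forecaster reasoned that counting from separated species at one atmosphere would add the translational and rotational entropy lost on association. And how long should the forming bond be? The forecaster expected an early transition state for an exothermic radical addition, with the methyl group nearly planar and the ring only slightly puckered at C2. It concluded that the forming C2-C1 bond should remain long.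

Now the drawing itself. C2 is bonded to C6 and to C7, C7 bears the hydroxy group, and C6 bears the ring oxygen. The change drawn is an addition of a small carbon radical to a ring carbon of a six-membered aromatic ring.

One convention governs what comes next: barriers count from the separate molecules, in gas-phase free energy (298 K, 1 atm, Grimme's treatment of low modes). The source of the energies and geometries is OrbMol v2, a neural network potential.

What does the step yield in energy? The balance comes out as a reaction energy of -5.4 kcal/mol between the separated, relaxed molecules of both sides. How high is the barrier in front of it? The addition has a 19.0 kcal/mol barrier. The blind forecast of 16.0 kcal/mol for the barrier lay 3.0 kcal/mol too low. The path was followed from one initial conformer.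

What must the ring give up at C2? In the drawn product, C6-C2 and C2-C7 each drop to a single bond, so both need checking. For C6-C2 the computation shows C6-C2 at 1.39 Å at the reactant end of the path, a C6-C2 distance of 1.42 Å in the transition state and a C6-C2 distance of 1.50 Å at the end of the path. The neighbouring ring bond shows a C2-C7 distance of 1.37 Å at the start of the path, a C2-C7 distance of 1.40 Å in the transition state and a C2-C7 distance of 1.49 Å at the path's product end.

That leaves one question: how far apart are the two carbons that join? The new bond has a C2-C1 distance of 1.54 Å at the path's product end and a C2-C1 distance of 2.18 Å at the transition state. The guess of 2.32 Å for C2-C1 came out 0.14 Å too long. The potential mimics ωB97M-V in def2-TZVPD. To match DFT on steps of this kind, the energy of the separated reactants was raised by four tenths of a kcal/mol.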